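How far along its path does the saddle point of this step lie, `[CH:5]#[N+:2][NH-:8].c1csc([C:7]#[CH:9])c1>>c1csc(-[c:7]2[cH:5][n:2][nH:8][cH:9]2)c1`, and does the step go with its class?

Let us begin with the bonds. Two have to be made: C5-C7 and N8-C9. Each joins an end of one molecule to an end of the other, C5 of the nitrile imine to C7 of the alkyne, and N8 of the nitrile imine to C9 of the alkyne. Nothing has to be broken: every link between these atoms in the reactants is still there in the product. C5-N2 and C7-C9 are drawn as triple bonds in the reactants, and in the product both are bonds of the pyrazole ring. N2-N8 links the two nitrogens on both sides of the arrow, and it belongs to that ring as well.

As drawn, from left to right, this step is a 1,3-dipolar cycloaddition of a nitrile imine to an alkyne.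

Now take each molecule in turn. The nitrile imine, `[CH:5]#[N+:2][NH-:8]`, is a chain of three heavy atoms: C5, N2 and N8. C5 carries one hydrogen and is triple-bonded to N2. N2 carries no hydrogen and bears the formal positive charge. N8 is singly bonded to N2, carries one hydrogen and bears the formal negative charge.

The alkyne, `c1csc([C:7]#[CH:9])c1`, is a thiophene ring with a terminal alkyne on it. C7 is the inner alkyne carbon, bonded to the ring carbon next to sulfur. C9 is the outer alkyne carbon and carries one hydrogen. The thiophene ring on C7 is therefore the one substituent at the reacting atoms; C5, N8 and C9 each bear a hydrogen, and N2 bears nothing beyond its ring neighbours.

The product, `c1csc(-[c:7]2[cH:5][n:2][nH:8][cH:9]2)c1`, is a pyrazole whose ring runs from C7 through C5, N2, N8 and C9 and back to C7. C7 bears the thiophene ring, C5 and C9 carry one hydrogen each, and N8 keeps its hydrogen. The product is drawn with no formal charges. No bond of the thiophene ring changes in the drawing. At the saddle point, the reacting atoms C5, N2, N8, C9 and C7 form a ring of five atoms.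

A bond's progress is the share made of its change in Wiberg bond order from end to end of the path; the energies, electronic, in the gas phase, at B3LYP-D3(BJ)/def2-SVP, count from the complex of the two partners. 11.6 kcal/mol up to the saddle point, -103.7 kcal/mol from end to end of the path. The saddle point has C5-C7 at 2.39 Å (bond order 0.22) and N8-C9 at 2.32 Å (bond order 0.23). The 149 steps of its class, computed alike, have a median of 15% for how far the two forming bonds have come at the saddle point, and eight of ten lie between 13% and 17%; here it is 17% on the mean: this step lies at the upper edge of that span, within a point of its end. Halved at the median of their reaction energies, -107.9 kcal/mol, these steps show a median of 14% at the saddle points of the more downhill half and of 16% in the other half: 2 points apart, the more downhill half the less far along, but step by step the tie is weak (a correlation of +0.44 between reaction energy and progress; under +0.50): in this class the two halves do not part clearly; this step is of the less downhill half. Three classes computed alike, in the order of their median reaction energies, each with that median and with the median of how far the bonds have come at its saddle points: this step's own class, 149 steps: -107.9 kcal/mol, 15%; 415 steps of the kind a 1,3-dipolar cycloaddition of a nitrone to an alkene: -20.9 kcal/mol, 39%; 45 steps of the kind a loss of dihydrogen from a cyclohexa-1,4-diene to an arene: -3.4 kcal/mol, 47%. A next step of this step's class has 2 points to allow for around the class's median: eight of ten or more of its steps keep within that.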